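The step as drawn is `CO/[CH:6]=[CH:1]/[CH:7]=[O:9].C[C:2]1=[CH:4]C1>>CO[C@H:6]1[CH:1]=[CH:7][O:9][C@H:4]2C[C@@:2]12C`. In the open-chain partner a methoxy group sits on C6, C6 is double-bonded to C1, and C1 is joined to C7, which carries the carbonyl oxygen O9. In the ring partner a methyl group sits on C2, C2 is double-bonded to C4, and C4 bears one hydrogen; a methylene carbon completes the three-membered ring. The two carbons that carry a substituent are therefore C6 and C2, and they are the atoms that meet. Two bonds form: C6-C2 forms, linking the methoxy-bearing carbon to the methyl-bearing carbon, and O9-C4 forms, linking the carbonyl oxygen to the hydrogen-bearing ring carbon. As drawn, C1-C7 rises to a double bond, C6-C1 drops to a single bond, C7-O9 drops to a single bond and C2-C4 drops to a single bond. The drawn product, `CO[C@H]1C=CO[C@H]2C[C@@]12C`, holds a new six-membered ring fused to the three-membered one.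

As drawn, from left to right, this step is a hetero-Diels-Alder reaction of a heterodiene with an alkene. The ring that holds the reacting double bond sits under the diene's two inner atoms, and the group on that ring's reacting carbon points away from them.

The saddle point and the minima on both sides were optimised at B3LYP-D3(BJ)/def2-SVP, and each other level named below is a single point on those geometries. At the saddle point the reacting atoms form a ring of six atoms. How high does this saddle point lie above the separated molecules? How far does that number differ from level to level? And what energy separates the two sides of the reaction?

The setting, unless another is named: electronic energy, B3LYP-D3(BJ)/def2-SVP, the gas phase, with a barrier measured from the separated molecules. The computed shifts are best taken one level at a time. With the basis set as the one change in the name, set against B3LYP-D3(BJ)/def2-SVP, B3LYP-D3(BJ)/def2-TZVP//B3LYP-D3(BJ)/def2-SVP raises the barrier, counted from the separated molecules, by 4.9 kcal/mol; both barriers are in electronic energy in the gas phase. Turning to another functional, set against B3LYP-D3(BJ)/def2-SVP, M06-2X/def2-TZVP//B3LYP-D3(BJ)/def2-SVP raises the barrier, counted from the separated molecules, by 6.5 kcal/mol; both barriers are in electronic energy in the gas phase. For the next level, set against B3LYP-D3(BJ)/def2-SVP, PBE0-D3(BJ)/def2-TZVP//B3LYP-D3(BJ)/def2-SVP raises the barrier, counted from the separated molecules, by 2.5 kcal/mol; both barriers are in electronic energy in the gas phase. Closing the series, set against B3LYP-D3(BJ)/def2-SVP, ωB97X-D/def2-TZVP//B3LYP-D3(BJ)/def2-SVP raises the barrier, counted from the separated molecules, by 8.9 kcal/mol; both barriers are in electronic energy in the gas phase.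

The barriers themselves remain, in the same order of levels: on the geometries optimised at B3LYP-D3(BJ)/def2-SVP, the saddle point's and those of the minima on both sides, the barrier in electronic energy above the separated molecules in the gas phase comes to 11.1 kcal/mol at B3LYP-D3(BJ)/def2-SVP, 16.0 kcal/mol at B3LYP-D3(BJ)/def2-TZVP, 17.6 kcal/mol at M06-2X/def2-TZVP, 13.6 kcal/mol at PBE0-D3(BJ)/def2-TZVP and 20.0 kcal/mol at ωB97X-D/def2-TZVP.

Now the reaction energies, again level by level. For the level of the geometry, the calculation gives a reaction energy of -44.3 kcal/mol at B3LYP-D3(BJ)/def2-SVP in the gas phase, in electronic energy, between the separate, relaxed molecules of the two sides. Next stands a reaction energy of -37.3 kcal/mol at B3LYP-D3(BJ)/def2-TZVP//B3LYP-D3(BJ)/def2-SVP in the gas phase, in electronic energy, between the separate, relaxed molecules of the two sides. Then comes a reaction energy of -44.2 kcal/mol at M06-2X/def2-TZVP//B3LYP-D3(BJ)/def2-SVP in the gas phase, in electronic energy, between the separate, relaxed molecules of the two sides. The fourth entry is a reaction energy of -46.9 kcal/mol at PBE0-D3(BJ)/def2-TZVP//B3LYP-D3(BJ)/def2-SVP in the gas phase, in electronic energy, between the separate, relaxed molecules of the two sides. The series closes with a reaction energy of -43.2 kcal/mol at ωB97X-D/def2-TZVP//B3LYP-D3(BJ)/def2-SVP in the gas phase, in electronic energy, between the separate, relaxed molecules of the two sides.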